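The step is drawn as `c1c(-c2cn3c(n2)sc(S(=O)(N)=O)n3)ccc(OC[CH:2]=[CH2:4])[c:1]1>>O1c2[c:1](cc(-c3cn4c(sc(S(N)(=O)=O)n4)n3)cc2)[C@@H:2]([CH2:4])C1`. In the reactant, C1 is a radical centre on the benzene ring, next to the ring carbon that bears the allyloxy oxygen. C2 is the inner alkene carbon of the allyl group, joined to the methylene that carries the oxygen, and C4 is the terminal alkene carbon. The fused heterocycle bearing the sulfonamide group sits para to the oxygen. One bond forms, C2-C1, and C4-C2, double as drawn, becomes a single bond. In kind, the step is a five-membered ring closure by an aryl radical onto an allyl group.

The forecaster reasoned that an aryl radical should be among the most reactive carbon radicals. It thought that the short, flexible tether should bring C2 close to C1 at small cost. It also expected the remote heterocycle to have only a small polar effect. The forecaster concluded that a strongly exothermic closure should have an early transition state with a long forming bond.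

The reactant has C4-C2 measuring 1.32 Å at the path's start. Across the forming bond, the calculation shows C2-C1 of length 2.31 Å in the transition structure, and the alkene bond shows a C4-C2 length of 1.34 Å in the transition state. The forecast of 2.35 Å for C2-C1 was 0.04 Å too long. The closed ring of the product carries a C2-C1 separation of 1.52 Å in the path's last minimum, alongside a C4-C2 distance of 1.48 Å at the end of the path.

How large is the barrier? Barriers count from the starting minimum, as gas-phase electronic energy. Behind coordinates and energies stands OrbMol v2, a neural network potential. The closure has a barrier of 2.9 kcal/mol. The blind guess of 5.5 kcal/mol for the barrier lay 2.6 kcal/mol too high. Overall the step carries a -33.5 kcal/mol reaction energy between the two end minima. The path began from a single initial conformer. The potential imitates ωB97M-V/def2-TZVPD.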